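`O=[C:7]1[CH2:4][C@@:6](C2CCC2)(C(F)(F)F)[O:5]1`

Take the bonds C4-C6 and O5-C7 and find them in the reaction as drawn: `O=[C:7]1[CH2:4][C@@:6](C2CCC2)(C(F)(F)F)[O:5]1>>O=[C:7]=[CH2:4].FC(F)(F)[C:6](C1CCC1)=[O:5]`. As drawn, from left to right, this step is a [2+2] cycloreversion of a beta-lactone to a ketene and a carbonyl compound. What is the reactant? It is `O=[C:7]1[CH2:4][C@@:6](C2CCC2)(C(F)(F)F)[O:5]1`, with a four-membered ring of C7, C4, C6 and O5. C7 is the carbonyl carbon of the lactone: it carries the oxygen outside the ring and is bonded to the ring oxygen O5 and to the methylene carbon C4. C4 bears two hydrogens. C6 is a stereocentre, bonded to C4 and O5, and it bears a trifluoromethyl group and a cyclobutyl group. What happens to the two bonds you found? C4-C6 breaks, and O5-C7 breaks. One fragment holds C4 and C7: it is `[CH2:4]=[C:7]=O`, the ketene, and in it C4-C7 rises to a double bond. The other fragment holds C6 and O5: it is `[O:5]=[C:6](C1CCC1)C(F)(F)F`, a ketone, and in it C6-O5 rises to a double bond. There C6 is a carbonyl carbon and no longer a stereocentre. No structure was relaxed in a solvent model: each such model acts on the gas-phase geometries as they are; barriers are told in electronic energy, at B3LYP-D3(BJ)/def2-SVP; as its zero a barrier has the reactant at its lowest located minimum. This step's barrier is 57.7 kcal/mol in a conductor-like polarizable continuum model of acetonitrile and 58.3 kcal/mol in the SMD (solvation model based on density) continuum model of acetonitrile, a shift of +0.6 kcal/mol with the change of model. With 167 steps of this class counted, this change of model moves the barrier by +0.5 kcal/mol in the median; +0.3 kcal/mol to +0.8 kcal/mol covers eight of ten steps; this step is one of the counted; it lies within that span. Where a further step of this class comes in, the class's rule gives that step's barrier in the SMD model of acetonitrile as the one in the conductor-like model of acetonitrile plus 0.5 kcal/mol; the margin on that is 0.3 kcal/mol, the farthest that the span runs from its median; what the margin covers is the shift's spread among the counted steps, not a model's error; with 0.3 kcal/mol of margin on 0.5 kcal/mol, eight cases of ten share the sign of the shift, while its size runs from +0.3 kcal/mol to +0.8 kcal/mol. Carried out on this step, the rule gives 57.7 kcal/mol plus 0.5 kcal/mol, that is 58.2 kcal/mol; the calculation in the SMD model of acetonitrile gives 58.3 kcal/mol, so that 0.1 kcal/mol lies between the two, inside the margin; with nothing added the gap would be 0.6 kcal/mol.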